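Let us read what is on the board. The ring is `N#CC1=CC(=O)[CH:4]=[CH:2]C1=O`, with a cyano group on it and a ring carbonyl beside each of C2 and C4, the two carbons of the unsubstituted double bond. The oxidant is a peroxy acid, `[O:5]=[C:8]([O:1][OH:10])C(F)(F)F` in the trifluoromethyl member and `C[C:8](=[O:5])[O:1][OH:10]` in the methyl member. C8 carries O5 and O1, O1 is joined to O10, and O10 carries H10. As drawn, C4-O10 and C2-O10 form, O10-O1 and O10-H10 break, and H10-O5 forms. O1-C8 rises to a double bond, and C8-O5 and C2-C4 each drop to a single bond. The one change is the group on C8, an atom that keeps all its neighbours and stands directly next to O1 and O5.

The forecaster reasoned that a trifluoromethyl group would pull electron density through the carbonyl. That pull should make O10 more electrophilic and should weaken O10-O1. The departing carboxylate should also be a much better leaving group. The forecaster expected the lower barrier for the trifluoromethyl member, and it guessed the size of the gap as well.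

Energies are given in electronic energy at ωB97M-V/def2-TZVP//B3LYP-D3(BJ)/def2-SVP in the gas phase, unless something else is named, and a barrier is counted from the separated molecules. The blind forecast that the trifluoromethyl member would have the lower barrier holds: the barrier in electronic energy above the separated molecules at ωB97M-V/def2-TZVP//B3LYP-D3(BJ)/def2-SVP in the gas phase for the methyl member, 30.0 kcal/mol, is higher than that for the trifluoromethyl member, 26.8 kcal/mol. As for the size of the gap, the blind forecast of 4.0 kcal/mol for the gap by which the trifluoromethyl member would lie below the other, both barriers taken in electronic energy above the separated molecules at ωB97M-V/def2-TZVP//B3LYP-D3(BJ)/def2-SVP in the gas phase, came out 0.8 kcal/mol too large, which counts as a hit. The barrier in electronic energy above the separated molecules at ωB97M-V/def2-TZVP//B3LYP-D3(BJ)/def2-SVP in the gas phase of the methyl member lies 3.2 kcal/mol above that of the trifluoromethyl member.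

We turn to the two transition states, and the bond orders are of Wiberg's kind, in the IAO basis and the charges are IAO charges, at B3LYP-D3(BJ)/def2-SVP. The transition state is early in both members. On average the several forming and breaking bonds stand at 33% of their change in bond order at the transition state of the trifluoromethyl member, and on average the several forming and breaking bonds stand at 38% of their change in bond order at the transition state of the methyl member.

We begin with O10-O1, which breaks one atom away from C8. At the transition state of the trifluoromethyl member, O10-H10 is less advanced than O10-O1, and O10-O1 is further along than H10-O5 at the transition state of the trifluoromethyl member. O10-O1 is further along than O10-H10 at the transition state of the methyl member, and at the transition state of the methyl member, O10-O1 is further along than H10-O5.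

Then the two bonds of H10, with O10-H10 breaking and H10-O5 forming. H10-O5 and O10-H10 are about equally far along at the transition state of the trifluoromethyl member, and at the transition state of the methyl member, H10-O5 and O10-H10 are about equally far along.

Then the new bonds to the ring carbons. C2-O10 and C4-O10 are about equally far along at the transition state of the trifluoromethyl member, and at the transition state of the methyl member, C4-O10 and C2-O10 are about equally far along. Set against the bond to O5, C4-O10 is further along than H10-O5 at the transition state of the trifluoromethyl member, and C2-O10 is further along than H10-O5 at the transition state of the trifluoromethyl member.

What about the charges on the reacting atoms? The two members are about the same in the charge on C4, the charge on C2, the charge on O10, the charge on H10 and the charge on O1, all at the transition state. At O5, the atom that takes up H10, the charge on O5 at the transition state of the methyl member, -0.49 e, is more negative than that at the transition state of the trifluoromethyl member, -0.46 e.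

How evenly do the bonds change? The synchronicity at the transition state of the trifluoromethyl member, 0.77, is smaller than that at the transition state of the methyl member, 0.89.

And where does the step end? The reaction energy in electronic energy between the separate, relaxed molecules of the two sides at ωB97M-V/def2-TZVP//B3LYP-D3(BJ)/def2-SVP in the gas phase for the trifluoromethyl member, -46.8 kcal/mol, is lower than that for the methyl member, -43.4 kcal/mol.

Finally, the two barriers once more: the barrier in electronic energy above the separated molecules at B3LYP-D3(BJ)/def2-SVP in the gas phase for the trifluoromethyl member, 14.9 kcal/mol, is lower than that for the methyl member, 18.1 kcal/mol.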